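The question is how high the barrier of the step `O=[S@:6]1[CH2:8][CH:3]=[CH:4][C@@H:2](c2cccc(Cl)c2)[O:7]1>>O=[S:6]=[O:7].Clc1cccc(/[CH:2]=[CH:4]/[CH:3]=[CH2:8])c1` lies and what its transition state looks like. The forecaster could see the structures, the bonds that change, the level and the medium, but it could see no number of the calculation.

As drawn, from left to right, this step is a retro-hetero-Diels-Alder loss of sulfur dioxide from a sultine to a diene.

As drawn, the ring has six atoms: S6, C8, C3, C4, C2 and O7. S6 carries a second oxygen outside the ring, C8 is a methylene end bound to S6, and C2 carries the chlorophenyl ring. Two bonds break, C8-S6 and C2-O7. C3-C4 drops to a single bond, C8-C3 and C4-C2 each rise to a double bond, and O7-S6 gains double-bond character.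

The forecaster reasoned that both breaking bonds would lengthen in a single transition state. It reasoned that stretching C2-O7 would build benzylic and allylic character at C2, and that the chloroaryl ring should stabilise it. It expected C2-O7 at the transition state to stand only moderately beyond a normal single bond. The forecaster thought that C8 would have no such help and that carbon-sulfur bonds would be long to begin with. It expected a long C8-S6 at the transition state for those reasons. The forecaster judged that the driving force would be large, since two stable fragments and a conjugated diene extended by the aryl ring would form and sulfur dioxide should be a very good leaving fragment. It concluded that this driving force should keep the barrier down for a pericyclic fragmentation. The forecaster pictured a central transition state, with the two bonds sitting near the middle of their change.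

The saddle point is endo, and its reacting atoms form a ring of six atoms. Along the carbon-sulfur bond, the calculation has C8-S6 at 1.85 Å at the reactant end of the path, then C8-S6 at 2.18 Å at the transition state. The forecast of 2.45 Å for C8-S6 is 0.27 Å longer than the calculated value.

The optimised structures have C2-O7 at 1.45 Å at the reactant end of the path, then C2-O7 at 1.97 Å at the transition state. The forecast of 2.12 Å for C2-O7 is 0.15 Å longer than the calculated value and counts as a hit.

Now the energies: energies are given in electronic energy at ωB97M-V/def2-TZVP//B3LYP-D3(BJ)/def2-SVP in the gas phase, unless something else is named, and a barrier is counted from the minimum at the reactant end of the path. Between the two ends, the calculation gives a 2.9 kcal/mol reaction energy in electronic energy between the minima at the two ends of the path at ωB97M-V/def2-TZVP//B3LYP-D3(BJ)/def2-SVP in the gas phase. At this level and by this measure, the step is less favourable than the forecaster's guess of a large driving force implied. As for the medium, going from the gas phase to the SMD (solvation model based on density) continuum model of acetonitrile at B3LYP-D3(BJ)/def2-SVP, in electronic energy, moves the barrier, counted from the reactant at its lowest located minimum, by 0.6 kcal/mol, which counts as about the same. In the other solvent, going from the gas phase to the SMD (solvation model based on density) continuum model of toluene at B3LYP-D3(BJ)/def2-SVP, in electronic energy, moves the barrier, counted from the reactant at its lowest located minimum, by 0.3 kcal/mol, which counts as about the same. For the height of the climb itself, on the geometries optimised at B3LYP-D3(BJ)/def2-SVP, the saddle point's and those of the minima on both sides, the barrier in electronic energy above the minimum at the reactant end of the path in the gas phase comes to 16.6 kcal/mol at B3LYP-D3(BJ)/def2-SVP, 11.0 kcal/mol at B3LYP-D3(BJ)/def2-TZVP, 21.3 kcal/mol at PBE0-D3(BJ)/def2-SVP, 16.1 kcal/mol at PBE0-D3(BJ)/def2-TZVP and 20.0 kcal/mol at ωB97M-V/def2-TZVP. The blind forecast of 26.0 kcal/mol for the barrier in electronic energy above the minimum at the reactant end of the path at ωB97M-V/def2-TZVP//B3LYP-D3(BJ)/def2-SVP in the gas phase lies 6.0 kcal/mol over the calculated value.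

What remains is the look of the transition state. Here the charges are IAO charges and the bond orders are of Wiberg's kind, in the IAO basis, at B3LYP-D3(BJ)/def2-SVP. The bond order of C8-S6 at the transition state, 0.47, is larger than that of C2-O7, 0.40. The carbon framework of the saddle point carries C8-C3 with a bond order of 1.30 at the transition state, C4-C2 with a bond order of 1.31 and C3-C4 with a bond order of 1.53, and the sulfur fragment has O7-S6 with a bond order of 1.07. The oxygen of that fragment appears as O7 with a charge of -0.57 e at the reactant end of the path and O7 with a charge of -0.70 e at the transition state. Along the path the bonds change in one stage. By the bond orders, C8-S6 has made 46% of its change in bond order at the transition state, and C2-O7 has made 57% of its change in bond order. The two breaking bonds have made 51% of their change in bond order on average, with a synchronicity of 0.89 at the transition state. On the position of the saddle point along the path, the blind forecast that the transition state would be central holds: the transition state is central.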